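`N[C@H:2]1[CH:8]=[C-:4][NH+:5]=[CH:1]1`

Let us start at the board with the bonds. C2-C8 breaks, and it is the only bond that is cut. Around it, C4-C8 rises to a triple bond, C1-C2 rises to a double bond, and N5-C1 drops to a single bond. No new bond appears between atoms that were apart.

We draw the reactant, `N[C@H:2]1[CH:8]=[C-:4][NH+:5]=[CH:1]1`. It is a ring of five atoms: C2 carries the amino group and is joined to C8 on one side and to C1 on the other. C8 is doubly bonded to C4, which bears the formal negative charge, and C4 is joined to N5, which bears the formal positive charge and a hydrogen. N5 is doubly bonded to C1. Now we draw the product, `N/[CH:2]=[CH:1]\[NH:5][C:4]#[CH:8]`. It is an open chain: the amino group on C2, then C1, then N5 with its hydrogen, then C4 and the terminal C8. The formal charges are gone from the drawing. At the saddle point the reacting atoms form a ring of five atoms.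

So we have one ring bond to cut and three neighbouring bonds to rearrange. How high is the climb to that saddle point? What does the step give back once the chain is open? And how much does each answer move when we keep the structures and change only the level?

We need a convention for the energies: what follows is electronic energy at B3LYP-D3(BJ)/def2-SVP in the gas phase wherever nothing else is named, with each barrier counted from the minimum at the reactant end of the path. For the ring opening the calculation gives a barrier of 30.6 kcal/mol in electronic energy above the minimum at the reactant end of the path at B3LYP-D3(BJ)/def2-SVP in the gas phase. Across the whole step we have a -23.1 kcal/mol reaction energy in electronic energy between the minima at the two ends of the path at B3LYP-D3(BJ)/def2-SVP in the gas phase.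

Now we turn to the second level on our board. The single points yield a barrier of 31.3 kcal/mol in electronic energy above the minimum at the reactant end of the path at B3LYP/def2-SVP//B3LYP-D3(BJ)/def2-SVP in the gas phase. Set beside our starting value, in electronic energy in the gas phase, the change from B3LYP-D3(BJ)/def2-SVP to B3LYP/def2-SVP//B3LYP-D3(BJ)/def2-SVP moves the barrier, counted from the minimum at the reactant end of the path, by 0.7 kcal/mol, which counts as about the same. For the two ends of the path we find a -23.7 kcal/mol reaction energy in electronic energy between the minima at the two ends of the path at B3LYP/def2-SVP//B3LYP-D3(BJ)/def2-SVP in the gas phase.

Then we come to the third name on our board. Here the computed climb is a barrier of 37.2 kcal/mol in electronic energy above the minimum at the reactant end of the path at ωB97M-V/def2-TZVP//B3LYP-D3(BJ)/def2-SVP in the gas phase. The step as a whole comes out with a -18.3 kcal/mol reaction energy in electronic energy between the minima at the two ends of the path at ωB97M-V/def2-TZVP//B3LYP-D3(BJ)/def2-SVP in the gas phase. As for the barrier, in electronic energy in the gas phase, the change from B3LYP-D3(BJ)/def2-SVP to ωB97M-V/def2-TZVP//B3LYP-D3(BJ)/def2-SVP raises the barrier, counted from the minimum at the reactant end of the path, by 6.7 kcal/mol.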